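Which groups sit on the reacting atoms of the step `C[C:3](=[O:5])[C:9](O)=[C:4](C)C>>C[C:3]1=[C:9](O)[C:4](C)(C)[O:5]1`? C3 carries a methyl group and the carbonyl oxygen O5, C9 carries a hydroxyl group, and C4 carries two methyl groups. In this step, as in every member of its class, a carbon-oxygen bond forms, a carbon-carbon single bond becomes a double bond, a carbon-carbon double bond becomes a single bond and a carbon-oxygen double bond becomes a single bond; the members are steps that start from one molecule, all from a public data set and recomputed here. Of a structure only the changing bonds, and which of them have an atom in common, decide on membership; 9 non-hydrogen atoms is the largest member's size.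

What kind of molecule starts the step? `C[C:3](=[O:5])[C:9](O)=[C:4](C)C` is an open chain with no ring, in which a ketone and an enol stand side by side. The carbonyl carbon C3 is joined by a single bond to C9, and C9 is joined by a double bond to C4. O5 and C4 are the two ends of the chain of atoms O5, C3, C9, C4.

Which bonds change between these atoms? C4-O5 is the new bond, and it joins the two ends of that chain. C4-C9 drops to a single bond, C3-O5 drops to a single bond, and C9-C3 rises to a double bond. At the saddle point the reacting atoms form a ring of four atoms.

What is new in the product? `C[C:3]1=[C:9](O)[C:4](C)(C)[O:5]1` is a ring of three carbons and one oxygen, and its one double bond lies inside the ring. C4 is now a saturated carbon bearing O5, and the hydroxyl group on C9 now stands on the ring double bond.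

Gas phase, electronic energies, barriers from the minimum at the reactant end of the path; the geometries come from B3LYP-D3(BJ)/def2-SVP.

54.2 kcal/mol at B3LYP-D3(BJ)/def2-SVP, 52.6 kcal/mol at ωB97M-V/def2-TZVP: this step's barrier moves by -1.6 kcal/mol between the two. For that change the class's median is -2.1 kcal/mol over 123 steps computed alike; eight of ten lie between -4.3 kcal/mol and -0.6 kcal/mol; this step lies inside that span. A median move of -2.1 kcal/mol is less than the scatter around it: the allowance counts for more than the median; what carries over to a next step computed alike is the barrier at B3LYP-D3(BJ)/def2-SVP plus the class's median, with an allowance of 2.2 kcal/mol, as an estimate of the barrier at ωB97M-V/def2-TZVP: eight of ten or more of the counted steps lay inside. If nothing is added, this step's barrier at B3LYP-D3(BJ)/def2-SVP is 1.6 kcal/mol off the one at ωB97M-V/def2-TZVP; with the median added the sum reads 52.1 kcal/mol and misses by 0.5 kcal/mol: within the allowance. This step belongs to the 123 steps counted.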